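How high is the barrier for this palladium step in our catalytic cycle? Here is the step: `[Pd+:1]<-1([C@H:2](C(OC)=O)[CH2:5]c2cccc3N(CCc23)C(=O)Nc2cnccc2)<-[P:3](c2ccccc2)(CC[P:4]1(c1ccccc1)c1ccccc1)c1ccccc1>>[PdH+:1]<-1<-2(<-[P:3](CC[P:4]1(c1ccccc1)c1ccccc1)(c1ccccc1)c1ccccc1)<-[CH:5](=[CH:2]2C(OC)=O)c1cccc2c1CCN2C(Nc1cccnc1)=O`

The drawing shows a beta-hydride elimination at cationic palladium. An arrow in the drawing marks a ligand atom that lends electrons to the metal, and arrows from neighbouring carbons stand together for one side-on hold. OrbMol v2 (a neural network potential) provided both energies and geometries. By the drawing, Pd1-H5 forms, and C5-H5 breaks; C5 joins Pd1 as part of the bound alkene. At the start Pd1 carries bis(diphenylphosphino)ethane. At the start H5 and C5 are held by Pd1 in an agostic contact that is not drawn. C2 carries the methyl ester, and C5 carries an indoline through its benzene ring; the indoline nitrogen bears a urea that ends in a pyridine ring. At the start C2 stands across Pd1 from P3, at the end the former H5 from P4, and no rearranged form was calculated. The bound alkene ends with its two groups on opposite sides of the double bond. The complex bears one positive charge in all, with no counterion.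

A blind forecast came first; the forecaster saw the structures, the kind of step and a remark on the starting form, and no number. It reasoned that the start was already a strongly agostic cation, with C5-H5 leaning into the vacant site on Pd1, so much of the cost of bringing the hydrogen to the metal had been paid, only a short slide of H5 remained, and the barrier looked small. It saw that the rigid chelate left H5 its place without any ligand moving or leaving, and it judged that P4, opposite H5, made the new hydride a little uncomfortable, while the positive metal pulled hard on the hydrogen. It counted the aryl ring on C5, its nitrogen tempered by the urea carbonyl, as a help, easing the positive charge building at C5 and supporting the growing alkene. Against that it set the ester on C2, which firmed up Pd1-C2 and gave an electron-poor alkene that held on poorly, and it called the step level or mildly uphill, with the phenyl groups doing little. It pictured a fairly late saddle point, with Pd1-H5 almost finished and C5-H5 well stretched.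

OrbMol v2 was fitted to ωB97M-V/def2-TZVPD, and a small network taught at this level on like steps corrected its electronic energies. Electronic energies hold no zero-point energy, while a hydrogen moves in this step. The measure is gas-phase electronic energy, from the starting form. The calculation shows a 4.7 kcal/mol barrier. The barrier belongs to one initial conformer. For the barrier the forecast was 5.0 kcal/mol, 0.3 kcal/mol too high. The end lies at 0.7 kcal/mol against the start, which counts as level.

Now the atoms in motion. Before the step C5-H5 is 1.17 Å, at the transition state 1.70 Å. For C5-H5 in the transition structure the guess stood at 1.48 Å, 0.22 Å too short. Pd1-H5 moves from 1.59 Å in the transition structure to 1.57 Å after the step. On Pd1-H5 at the transition state the forecaster gave 1.61 Å, which is 0.02 Å too long. Pd1-C5 is 2.33 Å before the step and 2.26 Å at the transition state. Pd1-C2 passes from 2.05 Å through 2.15 Å at the saddle point to 2.29 Å. Before the step C2-C5 is 1.50 Å, at the saddle point 1.41 Å, after the step 1.37 Å.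

The chelate moves along with them. Pd1-P4 passes from 2.24 Å before the step to 2.31 Å at the transition state and to 2.34 Å after the step. Pd1-P3 runs from 2.34 Å before the step to 2.28 Å at the transition state and to 2.24 Å after the step. At the saddle point the angle C2-Pd1-P4 comes to 98°; it is 97° before the step and 91° after the step.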